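`O=[C:6]1[CH2:9][CH2:5][C@@H:7]1c1ncco1`

The bonds to watch are C9-C5, C7-C6, C9-C6 and C5-C7, all labelled in `O=[C:6]1[CH2:9][CH2:5][C@@H:7]1c1ncco1>>O=[C:6]=[CH2:9].c1coc([CH:7]=[CH2:5])n1`. The step drawn here, read from left to right, is a [2+2] cycloreversion of a cyclobutanone to a ketene and an alkene.

What are you looking at on the left? The reactant `O=[C:6]1[CH2:9][CH2:5][C@@H:7]1c1ncco1` is one molecule, built on a four-membered ring of the carbons C6, C9, C5 and C7. C6 is the ring's carbonyl carbon and bears the oxygen through a double bond. C9 and C5 are methylene carbons, each bearing two hydrogens, and C9-C5 joins them. C7-C6 joins C7 to the carbonyl carbon. What sits at C7? One hydrogen and an oxazole ring, attached through the carbon that stands between that ring's nitrogen and its oxygen. C7 is also the stereocentre of the molecule as drawn.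

Which bonds go? C9-C5 breaks, and C7-C6 breaks, so the four-membered ring opens and two molecules result. And what happens to the two ring bonds that stay? C9-C6 rises to a double bond, and C5-C7 rises to a double bond. What do you get on the right? C6 and C9 make up the ketene `[CH2:9]=[C:6]=O`, with C6 bearing the oxygen and C9 its two hydrogens. C5 and C7 make up the alkene `[CH2:5]=[CH:7]c1ncco1`, with C5 a methylene end and C7 bearing its hydrogen and the oxazole ring.

Geometries from B3LYP-D3(BJ)/def2-SVP; on them electronic energies in the gas phase, barriers from the reactant at its lowest located minimum. This step's barrier reads 49.1 kcal/mol at B3LYP-D3(BJ)/def2-SVP and 53.6 kcal/mol at ωB97M-V/def2-TZVP, a move by +4.5 kcal/mol. For that change the class's median is +5.6 kcal/mol over 41 steps computed alike; eight of ten lie between +4.2 kcal/mol and +8.9 kcal/mol; this step lies inside that span. Add the class's median to a barrier at B3LYP-D3(BJ)/def2-SVP: in eight of ten or more of these steps the sum lay within 3.3 kcal/mol of the barrier at ωB97M-V/def2-TZVP; on a next step of the class allow for as much. For this step the sum is 54.7 kcal/mol and the barrier at ωB97M-V/def2-TZVP 53.6 kcal/mol: 1.1 kcal/mol apart, within the allowance.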